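In `[H]/N=[CH:2]/[O:7][C:5](C)=[C:8](C)C>>[H]/N=[CH:2]/[C:8](C)(C)[C:5](C)=[O:7]` the bond C8-C2 has to be made and the bond C2-O7 has to be broken. The bonds that change in this step: a carbon-carbon bond forms, a carbon-oxygen bond breaks, a carbon-oxygen single bond becomes a double bond and a carbon-carbon double bond becomes a single bond; the members of its class, steps that start from one molecule, drawn from a public data set and recomputed here, share this pattern. For the class it counts which bonds change and which of them share an atom, nothing else in the molecule; no member has more than 10 non-hydrogen atoms.

What sits at the reacting atoms in the reactant? C2 bears one hydrogen and a double bond to a nitrogen, which carries a hydrogen of its own, and O7 links C2 to C5. C5 bears one methyl group, C8 bears two, and a double bond joins C5 to C8. The drawing is an open chain with no ring.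

Which other bonds answer to that exchange? C5-O7 rises to a double bond and C5-C8 drops to a single bond. O7 and C8 are the two ends of one three-atom unit with C5 at its centre, and C2 is bonded to one end in the reactant and to the other in the product.

What do the reacting atoms form on the way across? At the saddle point C2, O7, C5 and C8 form a ring of four atoms.

What is new in the product? C5 is now a ketone carbon, with O7 as its carbonyl oxygen beside its methyl group and C8. C8 holds four carbon neighbours: its two methyl groups, C5 and C2.

Barriers from the minimum at the reactant end of the path, in electronic energy, in the gas phase, on geometries optimised at B3LYP-D3(BJ)/def2-SVP.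

+0.1 kcal/mol: by so much this step's barrier moves from B3LYP-D3(BJ)/def2-SVP, 63.8 kcal/mol, to ωB97M-V/def2-TZVP, 63.9 kcal/mol. Of its class 82 steps are computed alike: for them that move has a median of +1.4 kcal/mol, and eight of ten lie between -0.2 kcal/mol and +2.8 kcal/mol: this step lies inside that span.

A median move of +1.4 kcal/mol is less than the scatter around it: the allowance counts for more than the median; what carries over to a next step computed alike is the barrier at B3LYP-D3(BJ)/def2-SVP plus the class's median, with an allowance of 1.6 kcal/mol, as an estimate of the barrier at ωB97M-V/def2-TZVP: the sum lay that near in eight of ten or more of the steps counted. This step's own barriers, 63.8 kcal/mol at B3LYP-D3(BJ)/def2-SVP and 63.9 kcal/mol at ωB97M-V/def2-TZVP, differ by 0.1 kcal/mol; the class's median added gives a sum of 65.2 kcal/mol, 1.3 kcal/mol away: within the allowance; for this one step adding the median widens the miss. This step is itself among the 82 steps counted.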